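In `CC[C@H:4]([CH2:5]C(F)F)[N+:8](C)(C)[O-:6]>>CC/[CH:4]=[CH:5]\C(F)F.C[N:8](C)[OH:6]`, you have to make H5-O6 and break H5-C5 and C4-N8. As drawn, from left to right, this step is a Cope elimination. What is the reactant? It is one neutral molecule with two formal charges: N8 carries the positive charge and O6, bonded to N8, the negative charge. Besides O6, N8 bears two methyl groups and C4. And what sits at the two carbons? C4 is a stereocentre with an ethyl group, one hydrogen and C5 on it. C5 is a methylene carbon that bears H5, one further hydrogen and a difluoromethyl group. Two products leave this one reactant. What is new in them? In the alkene, C5-C4 rises to a double bond, with the ethyl group on C4 and the difluoromethyl group on C5 drawn cis. In the other product, N8 is neutral and keeps its two methyl groups, and O6 now bears the former H5. On geometries from B3LYP-D3(BJ)/def2-SVP throughout: electronic energies in the gas phase, with barriers from the reactant at its lowest located minimum. From B3LYP/def2-SVP to B3LYP-D3(BJ)/def2-SVP this step's barrier goes from 13.6 kcal/mol to 14.5 kcal/mol: by +0.9 kcal/mol. Computed alike, 81 steps of its class show a median move of +0.7 kcal/mol; eight of ten of those steps lie between -0.2 kcal/mol and +1.6 kcal/mol: this step lies inside that span. The allowance is larger than the size of the class's median move, +0.7 kcal/mol, and carries more weight; for a next step computed alike, put the B3LYP-D3(BJ)/def2-SVP barrier at the B3LYP/def2-SVP barrier plus the class's median, allowance 0.9 kcal/mol: in eight of ten cases or more a counted step stayed within the allowance. With no median added, this step's two barriers, 13.6 kcal/mol and 14.5 kcal/mol, are 0.9 kcal/mol apart; after the median is added the sum, 14.3 kcal/mol, stands 0.2 kcal/mol away, within the allowance. This step is itself among the 81 steps counted. B3LYP-D3(BJ)/def2-SVP puts this step's barrier too low: on the same geometries ωB97M-V/def2-TZVP gives 22.1 kcal/mol.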